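Which groups stand at the reacting atoms? The starting molecule is a six-membered lactone, `C[C@@H]1C=C(c2ccoc2)CC(=O)O1`. In the labelled drawing `C[C@@H:5]1[CH:7]=[C:2](c2ccoc2)[CH2:3][C:6](=O)[O:9]1`, a methyl group sits on C5, and C5 is bonded to the ring oxygen O9. O9 is bonded to the carbonyl carbon C6. C6 is bonded to the methylene carbon C3, and C3 is bonded to C2, which bears a furyl group. C2 carries a double bond to C7, and C7 is bonded to C5.

Which bonds change? In `C[C@@H:5]1[CH:7]=[C:2](c2ccoc2)[CH2:3][C:6](=O)[O:9]1>>C/[CH:5]=[CH:7]/[C:2](c1ccoc1)=[CH2:3].O=[C:6]=[O:9]`, C3-C6 and C5-O9 break and carbon dioxide leaves. C3-C2 rises to a double bond, C7-C5 rises to a double bond, and C2-C7 drops to a single bond. O9-C6 rises to a double bond in the departing carbon dioxide.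

Where is the fork? The second path breaks the same bonds. It is drawn from `C[C@H:5]1[CH:7]=[C:2](c2ccoc2)[CH2:3][C:6](=O)[O:9]1`, the mirror image of the same lactone, but either enantiomer can take either path. The E-alkene path ends in `C=C(/C=C/C)c1ccoc1`, and the Z-alkene path ends in `C=C(/C=C\C)c1ccoc1`.

What could tell the two paths apart? The forecaster pictured a puckered transition state with the methyl on C5 either outside the forming diene or inside it. It reasoned that the outside methyl would give the E-alkene, and it reasoned that the inside methyl would give the Z-alkene. The forecaster expected that an inside methyl would press against the furyl ring and C3 as the diene flattened, but it was mistaken about the furyl ring, which points outward, away from that methyl. The forecaster expected that the E-alkene path would have the lower barrier, and it guessed a gap the size of what an inside methyl would cost.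

Energies are given in electronic energy at ωB97M-V/def2-TZVP//B3LYP-D3(BJ)/def2-SVP in the gas phase, unless something else is named, and a barrier is counted from the reactant at its lowest located minimum. The blind forecast that the E-alkene path would have the lower barrier holds: the barrier in electronic energy above the reactant at its lowest located minimum at ωB97M-V/def2-TZVP//B3LYP-D3(BJ)/def2-SVP in the gas phase on the E-alkene path, 38.1 kcal/mol, is lower than that on the Z-alkene path, 46.9 kcal/mol. As for the size of the separation, the blind forecast of 3.0 kcal/mol for the gap by which the E-alkene path would lie below the other, both barriers taken in electronic energy above the reactant at its lowest located minimum at ωB97M-V/def2-TZVP//B3LYP-D3(BJ)/def2-SVP in the gas phase, came out 5.8 kcal/mol too small.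

What do the two transition states look like? The bond orders are of Wiberg's kind, in the IAO basis, at B3LYP-D3(BJ)/def2-SVP. The optimised saddle points show lengths of 1.69 Å for C3-C6 and 2.27 Å for C5-O9 at the E-alkene transition state and lengths of 1.72 Å for C3-C6 and 2.31 Å for C5-O9 at the Z-alkene transition state. C5-O9 is further along than C3-C6 at the E-alkene transition state, and C5-O9 is further along than C3-C6 at the Z-alkene transition state. The transition state is central in both paths.

How far apart do the two barriers lie? In the calculation, the barrier in electronic energy above the reactant at its lowest located minimum at ωB97M-V/def2-TZVP//B3LYP-D3(BJ)/def2-SVP in the gas phase of the Z-alkene path lies 8.8 kcal/mol above that of the E-alkene path. The E-alkene path is favoured over the Z-alkene path, of the paths computed.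

What sets the two saddle points apart? The two paths are about the same in the C3-C6 distance, the share of its change in bond order that C3-C6 has made and the share of its change in bond order that C5-O9 has made, all at the transition state. Beside that stands the breaking carbon-oxygen bond: C5-O9 at the Z-alkene transition state, 2.31 Å, is longer than that bond at the E-alkene transition state, 2.27 Å.

And the products, counted as separate molecules? The reaction energy in electronic energy between the separate, relaxed molecules of the two sides at ωB97M-V/def2-TZVP//B3LYP-D3(BJ)/def2-SVP in the gas phase on the E-alkene path, 4.7 kcal/mol, is lower than that on the Z-alkene path, 6.5 kcal/mol.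

The method that supplied the structures gives its own pair of barriers: the barrier in electronic energy above the reactant at its lowest located minimum at B3LYP-D3(BJ)/def2-SVP in the gas phase on the E-alkene path, 32.7 kcal/mol, is lower than that on the Z-alkene path, 40.6 kcal/mol.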